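Read the groups at the reacting atoms in `O=[C:2]=[CH:6]Br.COC(=O)OC[CH:7]=[O:8]>>COC(=O)OC[C@@H:7]1[C@H:6](Br)[C:2](=O)[O:8]1`: C6 carries a bromine and a hydrogen, C2 carries its own oxygen, and C7 carries a hydrogen and a methylene group that is tied through oxygen to a methyl carbonate.

The step drawn here, read from left to right, is a [2+2] cycloaddition of a ketene with a carbonyl compound to a beta-lactone.

The ketene here is `O=[C:2]=[CH:6]Br`: C2 is its central carbon, double-bonded to C6 on one side and to its oxygen on the other. The carbonyl partner is an aldehyde, `COC(=O)OC[CH:7]=[O:8]`, with C7 double-bonded to O8. On the other side of the arrow stands one molecule, `COC(=O)OC[C@H:7]1[O:8][C:2](=O)[C@H:6]1Br`, with a four-membered ring of three carbons and one oxygen. Two bonds form: C6-C7 joins the bromine-bearing ketene carbon to the aldehyde carbon, and C2-O8 joins the central ketene carbon to the aldehyde oxygen. C6-C2 drops to a single bond, and C7-O8 drops to a single bond. In the product C2 is the lactone carbonyl carbon, with O8 as its ring oxygen. C6 and C7 are neighbouring ring carbons, with bromine on C6 and the carbonate side chain on C7, and each is drawn with a defined configuration.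

A reaction energy is the difference between the separate, relaxed molecules of the two sides; both levels are run on one set of geometries, from B3LYP-D3(BJ)/def2-SVP; the comparison is of electronic energies in the gas phase.

This step's reaction energy is -35.7 kcal/mol at M06-2X/def2-TZVP and -37.0 kcal/mol at ωB97M-V/def2-TZVP: a shift of -1.3 kcal/mol.

In this class, with 383 steps counted, shifts run from -2.2 kcal/mol to -1.2 kcal/mol in eight cases of ten, with a median of -1.7 kcal/mol; this step is among those counted and lies inside that span.

On a further step of the class, the class's rule gives its reaction energy at ωB97M-V/def2-TZVP as the one at M06-2X/def2-TZVP less 1.7 kcal/mol, allowing 0.5 kcal/mol (how far the span above reaches from its median); what the margin covers is the shift's spread among the counted steps, not the error of either level.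

Worked on this step, -35.7 kcal/mol less 1.7 kcal/mol makes -37.4 kcal/mol; at ωB97M-V/def2-TZVP the calculation gives -37.0 kcal/mol; the difference, 0.4 kcal/mol, is inside the margin.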